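`C[C:1]1(C)C=[C:3]1[O:8][CH:9]=O`

In step 1 C1-C9 forms and C1-C3 and C9-O8 break. The reactant is `CC1(C)C=C1OC=O`, written with labels as `C[C:1]1(C)[C:3]([O:8][CH:9]=O)=[CH:7]1`. It is a three-membered carbon ring with one double bond in it. C1 carries the two methyl groups, C3 carries the formate oxygen O8, and C7 is the ring carbon with a hydrogen; C3 and C7 share the double bond. Beyond O8 stands the formyl carbon C9, with its own carbonyl oxygen and its hydrogen. With C1-C3 broken the ring is open, and C1 is tied to what was the ring at C7 alone. With C9-O8 broken and C1-C9 formed, the formyl group stands on carbon where the reactant had it on oxygen.

What that leaves behind is `CC(C)(C=O)C=C=O`, with labels `C[C:1](C)([CH:9]=O)[CH:7]=[C:3]=[O:8]`. It has no ring. C1 is now a quaternary carbon bearing two methyl groups, the aldehyde carbon C9 and the vinylic carbon C7. O8, freed of C9, is bonded to C3 alone, and C3-O8 rises to a double bond, giving the cumulated unit of C7, C3 and O8 that makes the molecule a ketene. One molecule stands on each side of the step.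

What is available for each step is three pictures: reactant, saddle point, product. Four atoms take part in the changes told above, C1, C3, O8 and C9, and at the saddle point they form a ring of four atoms. How long are the three changing bonds in that picture? The optimised structure has lengths of 1.75 Å for C1-C3 and 1.80 Å for C9-O8 and 2.22 Å for C1-C9 at the saddle point of step 1. For the bonding behind these lengths a definition is needed: bond orders are Wiberg bond orders in the IAO basis and charges are IAO charges, at B3LYP-D3(BJ)/def2-SVP on the data set's geometries. Of the two breaking bonds, the ring bond shows a C1-C3 bond order of 0.50 at the saddle point of step 1 and the ester bond a C9-O8 bond order of 0.41. The new bond comes with a C1-C9 bond order of 0.29, and the bond from the ring carbon to the oxygen with a C3-O8 bond order of 1.33.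

What does this rearrangement cost? A barrier counts from the molecule before its step, optimised on its own, and stands, like every energy here, at B3LYP-D3/TZVP in the gas phase; all are electronic energies, without zero-point or thermal corrections. Bond orders and charges are ours, at B3LYP-D3(BJ)/def2-SVP on the RGD1 data set's geometries; the energies, at B3LYP-D3/TZVP, are the set's own; it tied each saddle point to its reaction by a trained classifier and reports no path followed from any of them at a DFT level. The data set lists step 1 in the opposite direction: there the side told here as the reactant is listed as the product, and the barrier told here is counted from the data set's own energies of the saddle point and of that side. The calculation finds a barrier of 41.8 kcal/mol for step 1. The ketene side comes with a reaction energy of -36.7 kcal/mol for step 1. For the back reaction there is a reverse barrier of 78.5 kcal/mol for step 1.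

Which of several like atoms carries a label into the next step is our convention, no finding; otherwise an atom keeps its label throughout.

In step 2 C1-C3 and C9-C7 form and C1-C9 breaks. The reactant of the second step is the ketene `C[C:1](C)([CH:9]=O)[CH:7]=[C:3]=[O:8]`. In it C1 is bonded to both C9 and C7, and C7 is doubly bonded to C3. With C1-C9 broken and C9-C7 formed, the formyl group stands on the neighbouring carbon. With C1-C3 formed, the atoms C1, C3 and C7 are bonded each to each, and C7-C3 drops to a single bond. The product is `CC1(C)C(=O)C1C=O`, with labels `C[C:1]1(C)[C:3](=[O:8])[CH:7]1[CH:9]=O`. A three-membered ring has closed, and this one holds single bonds alone. C1 has its two methyl groups, C3 is a ring carbonyl carbon with O8 doubly bonded to it, and C7 carries a hydrogen and the aldehyde group of C9. The molecule is a cyclopropanone with an aldehyde group on the carbon next to the ring carbonyl.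

The atoms that take part here are C1, C3, C7 and C9, and at the saddle point they too form a ring of four atoms. How do the formyl carbon's two bonds and the closing ring bond stand in that picture? The geometry shows lengths of 1.63 Å for C1-C3 and 1.69 Å for C9-C7 and 1.68 Å for C1-C9 at the saddle point of step 2. Between these atoms the analysis assigns a C1-C3 bond order of 0.67, a C9-C7 bond order of 0.66 and a C1-C9 bond order of 0.65. The carbon-carbon bond of the ketene unit has a C7-C3 bond order of 1.25. The climb comes out as a barrier of 68.1 kcal/mol for step 2. The cyclopropanone side comes with a reaction energy of 17.8 kcal/mol for step 2. The back reaction has a reverse barrier of 50.3 kcal/mol for step 2.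

From the first structure to the last, by the labels: C9-C7 is there at the end and was not at the start; C9-O8 was there at the start and is not at the end; C1-C9 forms and breaks again on the way; C1-C3 breaks and forms again on the way.

No number here says that a molecule would take this road. Each step stands in the data set as an entry of its own, and we have laid them end to end: one entry's product is the next entry's reactant, and its energies in the two entries agree within 0.05 kcal/mol. Placed on one scale, the energies show the product of step 1 lying 36.7 kcal/mol below the starting molecule. On the barriers: step 2 has the largest barrier, 68.1 kcal/mol, which is also the largest rise to any later saddle point: judged by electronic energy, it is the slowest step of this chain. The slowest step of this chain is not its highest point: step 2 has the largest barrier, and the highest point is the saddle point of step 1. For the second saddle point: step 2's barrier, 68.1 kcal/mol, is counted from the product of step 1, which lies 36.7 kcal/mol below the starting molecule: so the saddle point of step 2 lies 31.4 kcal/mol above the starting molecule. On the top of the chain: no point of this chain lies higher than the saddle point of step 1, 41.8 kcal/mol above the starting molecule. Which further steps begin at the ketene, and how high are their barriers? As to the last side: this chain ends 18.9 kcal/mol below the starting molecule.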